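`Fc1ccccc1[C:5]1=[CH:10][CH2:11][CH:8]=[CH:6][CH2:1]1`

The reactant is built on a six-membered ring that bears one aryl substituent. That substituent is a fluorophenyl group on C5, with its fluorine ortho to the bond that links the two rings. C5 is doubly bonded to C10 and singly bonded to C1. C1 is a ring methylene and carries H1. The other ring methylene is C11, which carries H11 and stands between C10 and C8. C8 is doubly bonded to C6, and C6 closes the ring at C1. The aryl group thus sits directly next to C1, while C10 separates it from C11. The reaction as drawn is `Fc1ccccc1[C:5]1=[CH:10][CH2:11][CH:8]=[CH:6][CH2:1]1>>Fc1ccccc1-[c:5]1[cH:10][cH:11][cH:8][cH:6][cH:1]1.[H][H]`. The step drawn here, read from left to right, is a loss of dihydrogen from a cyclohexa-1,4-diene to an arene. Reading the two sides against each other, H11-C11 and C1-H1 break and H11-H1 forms. Within the ring, C10-C5 and C6-C8 lose double-bond character, while C11-C10, C11-C8, C5-C1 and C1-C6 gain double-bond character. The bond from C5 to the fluorophenyl ring stands on both sides of the arrow and is absent from the list of changes. Both hydrogens leave the ring as a single molecule of dihydrogen, and the ring that remains is drawn as an arene.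

From the structures one would expect a pericyclic group transfer with six electrons in play. Such a transfer would pass through a single cyclic transition state with no intermediate. The forecaster reasoned that the cost would lie in stretching two strong carbon-hydrogen bonds before the new bond and the arene ring could pay anything back. It also reasoned that the parent diene would react slowly, and it inferred its figure for the barrier from that comparison. The aryl group on C5 could make C1-H1 marginally easier to loosen than H11-C11. The forecaster judged that effect to be small. Both breaking bonds were thought to sit in equivalent doubly allylic positions. The cyclic geometry should force both hydrogens to move in concert, so the two carbon-hydrogen bonds should stretch essentially together. The forecaster argued that the gain of the arene ring would pull the transition state toward the reactant side, and it argued that the cost of breaking the bonds would push it back. The forecaster concluded that the transition state would be central, on a path of one single stage.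

Now for the path itself, followed from the reactant end. What follows is electronic energy at B3LYP-D3(BJ)/def2-SVP in the gas phase wherever nothing else is named, with each barrier counted from the minimum at the reactant end of the path. By bond order is meant the Wiberg bond order in the IAO basis, by charge the IAO charge. Where on this path does the energy reach its maximum? The transition state lies at 35% of the stretch of the path in which the bonds change. The atoms to watch are H11 and H1, along with the three bonds that tie them to C11, to C1 and to each other: at 35% of the stretch of the path in which the bonds change the electronic energy at B3LYP-D3(BJ)/def2-SVP in the gas phase is 45.9 kcal/mol above the minimum at the reactant end of the path, with H11-H1 at 1.03 Å (bond order 0.43), H11-C11 at 1.51 Å (0.45), C1-H1 at 1.50 Å (0.46). The climb comes out as a barrier in electronic energy above the minimum at the reactant end of the path at B3LYP-D3(BJ)/def2-SVP in the gas phase that comes to 45.9 kcal/mol. Beside it stands a barrier in electronic energy above the minimum at the reactant end of the path at ωB97M-V/def2-TZVP//B3LYP-D3(BJ)/def2-SVP in the gas phase that comes to 49.5 kcal/mol. The blind forecast of 44.0 kcal/mol for the barrier in electronic energy above the minimum at the reactant end of the path at B3LYP-D3(BJ)/def2-SVP in the gas phase was 1.9 kcal/mol too low, which counts as a hit. Regarding the place of the saddle point, the blind forecast that the transition state would be central holds: judged by how far the bond changes have come, the transition state is central. On the shape of the profile, the forecast that the path would run in one stage holds: the path runs in one stage.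

How do the two breaking bonds stand relative to one another? H11-C11 and C1-H1 are about equally far along at the transition state. Over the stretch as a whole, H11-C11 reaches half of its change at 34% of the stretch of the path in which the bonds change, and C1-H1 reaches half of its change at 35% of that stretch. The blind forecast that the two bonds would change together along the path holds: along the path H11-C11 and C1-H1 change together.

The same three distances remain to be looked at, now at the last point to be told, where the two hydrogens and the two ring carbons are the atoms of interest. At 95% of the stretch of the path in which the bonds change the electronic energy at B3LYP-D3(BJ)/def2-SVP in the gas phase is 21.6 kcal/mol above the minimum at the reactant end of the path, with H11-H1 at 0.77 Å (bond order 0.93), H11-C11 at 2.10 Å (0.05), C1-H1 at 2.08 Å (0.05). The point at 95% of that stretch is not the path's end: its energy stands 24.7 kcal/mol above the minimum at the product end of the path. The whole step has a reaction energy in electronic energy between the minima at the two ends of the path at B3LYP-D3(BJ)/def2-SVP in the gas phase that comes to -3.1 kcal/mol.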